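`C[N:3]=[C:9]=Nc1ccc([N+](=O)[O-])cc1.[O:1]=[CH:8][OH:2]`

Two new bonds to make, N3-H2 and C9-O1, and one to break, O2-H2, all in `C[N:3]=[C:9]=Nc1ccc([N+](=O)[O-])cc1.[O:1]=[CH:8][OH:2]>>C[NH:3]/[C:9](=N/c1ccc([N+](=O)[O-])cc1)[O:1][CH:8]=[O:2]`. The step drawn here, read from left to right, is an addition of a carboxylic acid to a carbodiimide over a ring of six, giving the O-acylisourea.

Notes on the left side, two molecules. The carbodiimide `C[N:3]=[C:9]=Nc1ccc([N+](=O)[O-])cc1` has a chain of three heavy atoms at its core: N3, C9 and a second nitrogen, with C9 in the middle and double-bonded to both. N3 carries a methyl group. The second nitrogen carries a benzene ring, and that ring has a nitro group para to the nitrogen. The partner is formic acid, `[O:1]=[CH:8][OH:2]`: C8 bears one hydrogen, a double bond to O1 and a single bond to O2, and O2 holds H2.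

Right side, one molecule: `C[NH:3]/[C:9](=N/c1ccc([N+](=O)[O-])cc1)[O:1][CH:8]=[O:2]`. H2 passes from O2 to N3, which now holds the methyl group, the former H2 and C9. The nitrogen bearing the benzene ring has no hydrogen in the product. The new link between the two molecules is C9-O1, and note which oxygen makes it: O1, the carbonyl oxygen of the acid, attaches to C9, while O2, the hydroxyl oxygen, becomes the carbonyl oxygen of the product. N3-C9 drops to a single bond. O1-C8 drops to a single bond. C8-O2 rises to a double bond. O1 now bridges C9 and C8. C9 ends with three neighbours: N3 and O1 by single bonds, the ring-bearing nitrogen by a double bond.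

The energies are electronic, in the gas phase; by reaction energy is meant the difference between the separate, relaxed molecules of the two sides; the geometries come from B3LYP-D3(BJ)/def2-SVP and stay the same at both levels. At B3LYP-D3(BJ)/def2-SVP this step's reaction energy is -21.4 kcal/mol; at ωB97M-V/def2-TZVP it is -19.3 kcal/mol: the reaction energy shifts by +2.1 kcal/mol. Over 71 counted steps of this class, the shift has a median of +2.2 kcal/mol, eight of ten from +1.9 kcal/mol to +3.1 kcal/mol; among those counted, this step lies inside that span. With a further step of this class in hand, add 2.2 kcal/mol to its reaction energy at B3LYP-D3(BJ)/def2-SVP to estimate the one at ωB97M-V/def2-TZVP; 0.9 kcal/mol is the margin, that span's farthest reach from its median; that margin is on the change of level alone. Applied to this step, the rule turns -21.4 kcal/mol into -19.2 kcal/mol (plus 2.2 kcal/mol), where ωB97M-V/def2-TZVP gives -19.3 kcal/mol; the two values lie 0.1 kcal/mol apart, inside the margin; if the 2.2 kcal/mol is left out, the gap comes to 2.1 kcal/mol.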